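Five atoms make up the ring in which the bonds change at the saddle point, and we begin by writing the step on the board: `c1csc([C:6]#[N+:7][O-:8])c1.C[C:9](Br)=[CH2:4]>>C[C@:9]1(Br)[C:6](c2cccs2)=[N:7][O:8][CH2:4]1`.

Let us read the left side. We have a chain of C6, N7 and O8, with the thiophene ring on C6, a formal positive charge on N7 and a formal negative charge on O8. The alkene carries a bromine and a methyl group on C9, and C4 is its methylene end. On the right side, C6-C9 is a new bond and O8-C4 is a new bond. C9-C4 drops to a single bond, and C6-N7 is drawn as a double bond where the left side has a triple bond.

As drawn, from left to right, this step is a 1,3-dipolar cycloaddition of a nitrile oxide to an alkene.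

We locate the saddle point and the minima on both sides at B3LYP-D3(BJ)/def2-SVP, and every other level here is a single point on those structures. Two questions now stand on the board. How high is this saddle point above the two separate molecules? And how far does that number differ from level to level?

We fix our terms now. The setting, unless another is named: electronic energy, B3LYP-D3(BJ)/def2-SVP, the gas phase, with a barrier measured from the separated molecules.

The optimised structures themselves give a barrier of 11.4 kcal/mol at B3LYP-D3(BJ)/def2-SVP in the gas phase, in electronic energy, above the separated molecules. Next we change the basis set alone, and a single point on those geometries comes to a barrier of 9.4 kcal/mol at B3LYP-D3(BJ)/6-31G(d)//B3LYP-D3(BJ)/def2-SVP in the gas phase, in electronic energy, above the separated molecules. Then we take a level with another functional and another basis set, and on the same geometries we arrive at a barrier of 15.7 kcal/mol at ωB97M-V/def2-TZVP//B3LYP-D3(BJ)/def2-SVP in the gas phase, in electronic energy, above the separated molecules.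

Now the other end of the step, the product against the two starting molecules. For the optimised structures we write down a reaction energy of -41.9 kcal/mol at B3LYP-D3(BJ)/def2-SVP in the gas phase, in electronic energy, between the separate, relaxed molecules of the two sides. Beside it goes a reaction energy of -46.0 kcal/mol at B3LYP-D3(BJ)/6-31G(d)//B3LYP-D3(BJ)/def2-SVP in the gas phase, in electronic energy, between the separate, relaxed molecules of the two sides. The third entry in this column is a reaction energy of -48.2 kcal/mol at ωB97M-V/def2-TZVP//B3LYP-D3(BJ)/def2-SVP in the gas phase, in electronic energy, between the separate, relaxed molecules of the two sides.

We return to the saddle point and set each single point against the level of the optimisation, in the same order. Taking the change of basis set, going from B3LYP-D3(BJ)/def2-SVP to B3LYP-D3(BJ)/6-31G(d)//B3LYP-D3(BJ)/def2-SVP, in electronic energy in the gas phase, lowers the barrier, counted from the separated molecules, by 2.0 kcal/mol. For the third level on the board, going from B3LYP-D3(BJ)/def2-SVP to ωB97M-V/def2-TZVP//B3LYP-D3(BJ)/def2-SVP, in electronic energy in the gas phase, raises the barrier, counted from the separated molecules, by 4.3 kcal/mol.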